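Start with what the drawing gives you, the groups on and next to the reacting atoms: `[O:6]=[CH2:5].C=[N:3][CH3:2]>>C=[N:3][CH2:5][O:6][CH3:2]`. The steps of its class are taken from two public data sets and computed anew: those in which the same pattern of bonds between the same elements forms, breaks and changes in order. What do you have on the left of the arrow? One molecule is formaldehyde, `[O:6]=[CH2:5]`: C5 carries two hydrogens and a double bond to O6, and O6 carries nothing further. The other is an imine, `C=[N:3][CH3:2]`: N3 has a double bond to an unlabelled methylene carbon and a single bond to C2, and C2 is a methyl group with its three hydrogens. Which atoms react? Four of them: C5, O6, N3 and C2. The unlabelled methylene carbon stays a spectator, with its double bond to N3 drawn on both sides of the arrow. What changes between the labelled atoms? C5-N3 forms, joining the carbon of formaldehyde to the imine nitrogen. C2-N3 breaks, so the methyl group leaves that nitrogen. C2-O6 forms, so the same methyl group ends up on the oxygen of formaldehyde. C5-O6 drops to a single bond. And the hydrogens? Each one stays on its own carbon, and neither side of the arrow carries a formal charge. At the saddle point the reacting atoms form a ring of four atoms, running N3, C5, O6, C2 and back to N3. What is new in `C=[N:3][CH2:5][O:6][CH3:2]`? C5 is now a methylene group between N3 and O6, O6 is an ether oxygen bearing C5 and the methyl group C2, and N3 bears C5 in the place of C2. Barriers from the separated molecules, in electronic energy, in the gas phase, on geometries optimised at B3LYP-D3(BJ)/def2-SVP. Between M06-2X/def2-TZVP and ωB97M-V/def2-TZVP this step's barrier moves by -1.2 kcal/mol: from 64.1 kcal/mol to 62.9 kcal/mol. That move has a median of -1.0 kcal/mol in its class (121 steps computed alike) and runs from -2.4 kcal/mol to -0.1 kcal/mol in eight of ten: this step lies inside that span. Add the class's median to a barrier at M06-2X/def2-TZVP: in eight of ten or more of these steps the sum lay within 1.4 kcal/mol of the barrier at ωB97M-V/def2-TZVP; on a next step of the class allow for as much. This step's own sum, 63.1 kcal/mol, misses its barrier at ωB97M-V/def2-TZVP by 0.2 kcal/mol: within the allowance; taken as it is, the barrier at M06-2X/def2-TZVP misses that at ωB97M-V/def2-TZVP by 1.2 kcal/mol; this step is one of the 121 steps counted.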